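Let us start from the reaction as drawn: `C[Si:4](C)(C)[CH2:5][C:9](C(=O)C(F)(F)F)=[O:2]>>C[Si:4](C)(C)[O:2][C:9](C(=O)C(F)(F)F)=[CH2:5]`. What sits on the reacting atoms? Take the silicon on the left, Si4: it carries three methyl groups, and its fourth bond goes to C5. And C5? It is a methylene carbon with two hydrogens, bonded to Si4 on one side and to C9 on the other. C9 is a carbonyl carbon, doubly bonded to O2, and its third neighbour is a second carbonyl carbon, which in turn carries a trifluoromethyl group. The reactant is therefore a diketone whose two carbonyl groups stand on adjacent carbons, with a trimethylsilylmethyl group at one end and a trifluoromethyl group at the other.

Now look at the right-hand side. You find the same three methyl groups on Si4, but Si4 is now bonded to O2. C9 holds O2 by a single bond and C5 by a double bond, and C5 has become a methylene end that still bears its two hydrogens. The second carbonyl group and its trifluoromethyl group remain on C9. The product is a silyl enol ether with a trifluoroacetyl group on the carbon that bears the silylated oxygen.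

As drawn, from left to right, this step is a 1,3-shift of a silyl group from carbon to oxygen.

Which bonds have to change on the way across? Si4-O2 forms and Si4-C5 breaks: the silyl group gives up its carbon partner and takes an oxygen partner. C5-C9 rises to a double bond, and C9-O2 drops to a single bond. In the reactant, Si4 and O2 are linked through C5 and C9, and these four atoms are the ones to keep your eye on. Does anything change on the trifluoroacetyl side? As drawn, no: its carbonyl group and its three fluorines look alike in both structures. Does a hydrogen move? No, C5 has two hydrogens on both sides. And charges? Neither structure carries a formal charge.

At B3LYP-D3(BJ)/def2-SVP in the gas phase: electronic energies, counted from the minimum at the reactant end of the path; a bond's progress is the share made of its change in Wiberg bond order between the path's two ends. 37.2 kcal/mol is the barrier, -12.7 kcal/mol the reaction energy. The saddle point in numbers: Si4-O2 2.08 Å (bond order 0.33) and Si4-C5 2.32 Å (bond order 0.33). There the two forming and breaking bonds have come 51% of their way on the mean; in its class, 171 steps computed alike, the median is 54% and eight of ten lie between 52% and 55%: this step lies at the lower edge of that span, within a point of its end. Of these steps the half with a reaction energy of -7.8 kcal/mol or under has its saddle points at a median of 53%, the other half at 55%: in this class the bonds have come less far at the saddle points of the more downhill steps; this step is of the more downhill half. The 167 classes computed alike, cut in three by their median reaction energies: in the most downhill third (-107.9 kcal/mol to -35.0 kcal/mol) the classes' saddle points lie at a median of 26%, in the middle third at 39%, in the third at the uphill end (-7.8 kcal/mol to +38.4 kcal/mol) at 51%; this step's class, at -7.8 kcal/mol, is of the last third; for related steps textbooks know this direction, the more downhill the earlier the saddle point, as the Hammond postulate. In this step's class the bonds have come within 2 points of the class's median in eight of ten or more of the steps: so much to allow for on a next step of the class; less far the more downhill that next step is.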